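Which bonds between the labelled atoms have to be made, and which broken, in `CC(C)(C)[N:2]=[N+:1]=[N-:5].C[C:6]1=[CH:4]C1>>CC(C)(C)[N:2]1[N:1]=[N:5][C@:6]2(C)C[C@H:4]12`?

The step drawn here, read from left to right, is a 1,3-dipolar cycloaddition of an azide to an alkene.

N2-C4 forms, and N5-C6 forms. No bond breaks as drawn. N2-N1 drops to a single bond, and C4-C6 drops to a single bond.

Which atoms of the azide take part? The azide is tert-butyl azide, `CC(C)(C)[N:2]=[N+:1]=[N-:5]`, with a chain of three nitrogens. N2 bears the tert-butyl group, N1 is the middle nitrogen with the formal positive charge, and N5 is the end nitrogen with the formal negative charge.

What sits at the two carbons of the alkene? The alkene is methylcyclopropene, `C[C:6]1=[CH:4]C1`, a three-membered ring of C6, C4 and a methylene carbon. C6 bears the methyl group, and C4 bears one hydrogen.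

What ring does the product contain? The product, `CC(C)(C)[N:2]1[N:1]=[N:5][C@:6]2(C)C[C@H:4]12`, has a five-membered ring of N2, N1, N5, C6 and C4, fused at C4-C6 to the three-membered ring.

The level is B3LYP-D3(BJ)/def2-SVP throughout, and the kind of energy is electronic; every structure stays as optimised in the gas phase; a solvent model changes the energy alone; the zero of every barrier is the separated molecules.

From the gas phase to a conductor-like polarizable continuum model of toluene this step's barrier goes from 10.0 kcal/mol to 10.8 kcal/mol, a shift of +0.8 kcal/mol with the change of medium.

Across the 759 steps counted in this class, this change of medium moves the barrier by +0.9 kcal/mol in the median; +0.4 kcal/mol to +1.6 kcal/mol covers eight of ten steps; this step belongs to those counted and lies within that span.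

Where a further step of this class comes in, add 0.9 kcal/mol to the value in the gas phase, and the result estimates that step's barrier in the conductor-like model of toluene; the margin on that is 0.7 kcal/mol, the span's greatest distance from the median; no error of a continuum model is in that margin, only the spread of the shift; more than half of the median shift is margin here (0.7 kcal/mol of 0.9 kcal/mol): the direction carries to a further step, the size much less so.

With this step's own numbers the rule reads 10.0 kcal/mol plus 0.9 kcal/mol, or 10.9 kcal/mol; in the conductor-like model of toluene the calculation finds 10.8 kcal/mol; the gap, 0.1 kcal/mol, lies inside the margin; the barrier in the gas phase, left as it is, lies 0.8 kcal/mol from the value computed in the conductor-like model of toluene.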